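`CCC(=O)[C@@H:5]1[CH:7]=[N:4][CH2:8]1>>CCC(=O)/[CH:5]=[CH:7]\[N:4]=[CH2:8]`

`CCOC(=O)[C@H:5]1[CH:7]=[N:4][CH2:8]1>>CCOC(=O)/[CH:5]=[CH:7]\[N:4]=[CH2:8]`

The two reactions drawn here belong to one class: read from left to right, each is a four-electron ring opening of a 1-azetine.

The single change between the two structures is the group on C5: a propanoyl group in the propanoyl member, an ethoxycarbonyl group in the ethoxycarbonyl member. Each group is bound to C5 through its carbonyl carbon, which bears an ethyl group in the propanoyl member and an ethoxy oxygen in the ethoxycarbonyl member. Each reactant is a four-membered ring holding one nitrogen and one carbon-nitrogen double bond. The ring runs C5, C7, N4, C8; C7 and N4 share the double bond, C8 is a methylene carbon, and C5 carries one hydrogen besides the group. In both reactions C5-C8 breaks and the ring opens. C5-C7 rises to a double bond, N4-C8 rises to a double bond, and C7-N4 drops to a single bond. The changed group sits directly on C5, an atom that loses a bond. Each product is an open chain of C5, C7, N4 and C8, with the group on C5 and N4 cis across C5-C7.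

For either member a barrier is the height above the reactant at its lowest located minimum; a gap is called only where it is larger than 1.0 kcal/mol; the barriers are given in electronic energy, in the gas phase; no structure is optimised anew for either level: the geometries are those of B3LYP-D3(BJ)/def2-SVP. At B3LYP-D3(BJ)/def2-SVP the barrier is 29.3 kcal/mol for the propanoyl member and 31.6 kcal/mol for the ethoxycarbonyl member; the gap is 2.3 kcal/mol, and the lower barrier is the propanoyl member's. The propanoyl member's barrier stands at 28.0 kcal/mol and the ethoxycarbonyl member's at 30.8 kcal/mol at B3LYP-D3(BJ)/def2-TZVP; between the two lies a gap of 2.8 kcal/mol, the propanoyl member being the lower. From B3LYP-D3(BJ)/def2-SVP to B3LYP-D3(BJ)/def2-TZVP the propanoyl member's barrier moves by -1.3 kcal/mol and the ethoxycarbonyl member's by -0.8 kcal/mol: the gap (the ethoxycarbonyl member's barrier less the propanoyl member's) goes from +2.3 kcal/mol to +2.8 kcal/mol and so moves by 0.5 kcal/mol. With 399 pairs of 336 reactions of this class counted, a single barrier moves by a median of 1.3 kcal/mol, the gap of a pair by a median of 0.3 kcal/mol, signs left aside; eight of ten gaps stay within 1.0 kcal/mol; of the 266 pairs whose gap is called at B3LYP-D3(BJ)/def2-SVP, the order at B3LYP-D3(BJ)/def2-TZVP is the same in 243, the reverse in none and too close to call in 23; this pair is one of those counted. Where a further pair of the class comes in, the gap at B3LYP-D3(BJ)/def2-TZVP is usually found within 1.0 kcal/mol of the gap at B3LYP-D3(BJ)/def2-SVP; a single barrier is another matter: its median move, 1.3 kcal/mol, is at least twice the gap's, 0.3 kcal/mol; these numbers leave aside how near either level comes to the truth. For this pair the gap's move is 0.5 kcal/mol: within the 1.0 kcal/mol that covers eight cases of ten; the propanoyl member has the lower barrier at B3LYP-D3(BJ)/def2-SVP and at B3LYP-D3(BJ)/def2-TZVP alike: the order holds.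

How often such an estimate holds was counted on some computed cases of the class; for further cases it may hold less often.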